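A quinoline with a methoxy group on its benzene ring and a phenyl ring beside its nitrogen is joined through an ether oxygen to a pyrrolidine ring. The full structure is `CC(C)(C)[C@H:3]([NH:1]C(OC(C)(C)C)=O)[C:4](=[O:7])[N:9]1[C@@H:8](C[C@H]([CH2:6]1)Oc1c2ccc(OC)cc2nc(c1)-c1ccccc1)[C:5](=O)O`. N9 is the pyrrolidine nitrogen, flanked in the ring by C8, which bears the carboxylic acid carbon C5, and by the methylene carbon C6. Outside the ring, N9 is bonded to the carbonyl carbon C4, whose oxygen is O7. The step is a turn around the carbon-nitrogen bond of a tertiary amide. Beyond C4 lies C3, which holds a tert-butyl group and N1, and N1 carries H1 and a tert-butoxycarbonyl group. The origin of energies and geometries is the neural network potential OrbMol v2. All bonds stay intact, and the two forms share one drawing.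

The drawing leaves several matters open. Which ring carbon lies beside O7 at each end of the step? How far does C4-N9 stretch on the way over, and how far does N9 leave a planar arrangement? Does H1 approach N9? Do the groups flanking the axis stay still?

C8 and C6 trade places: C8 is on the side of O7 at the start, C6 at the end. The torsion angle O7-C4-N9-C8 is about 10° at the start, 89° in the transition state and about -170° at the end. The torsion O7-C4-N9-C6 is about 165° at the start, -37° at the saddle and about -30° at the end. C4-N9 passes from 1.36 Å at the start to 1.44 Å in the transition structure and to 1.38 Å at the end. At the start C4-O7 is 1.22 Å, at the saddle point 1.20 Å, at the end 1.22 Å. C4-C3 is 1.53 Å at all three points. The total of the bond angles around N9 moves from 357° through about 340° in the transition structure to 350°. At the start the contact H1···N9 is 3.6 Å, at the saddle point 2.3 Å, at the end 2.6 Å. C4-C3 turns as well on the way. The torsion N9-C4-C3-N1 goes from about 90° through -28° in the transition structure to about -50°. The group joined through C8-C5 turns as well.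

OrbMol v2 was trained to match ωB97M-V with def2-TZVPD. The energies complete the account. Barriers count from the starting form, as gas-phase electronic energy, where nothing else is named. The path crosses a saddle point 20.7 kcal/mol above the start in electronic energy, and thermal terms give 21.1 kcal/mol as the free energy of activation at 298 K and one atmosphere (Grimme's treatment of low modes). The barrier rests on a single initial conformer. The second minimum sits 10.4 kcal/mol above the first in electronic energy. The free energy of the step at 298 K comes to 11.4 kcal/mol. The end form faces a return barrier of 10.3 kcal/mol in electronic energy. Just one of the two paths over the top was calculated.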